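Both reactions share one core: a six-membered carbon ring with one double bond, a methyl group on one end of that double bond and a ketone carbonyl on the other. In the labelled drawing of the cyclopropyl case, `C1CC[C:4]([C:8](C2CC2)=[O:5])=[C:1]([CH3:3])C1>>C1CC/[C:4](=[C:8](\C2CC2)[OH:5])[C:1](=[CH2:3])C1`, H3 moves from the methyl carbon C3 to the carbonyl oxygen O5. H3-C3 breaks and H3-O5 forms in the same step. C3-C1 rises to a double bond, and C4-C8 rises to a double bond. C1-C4 drops to a single bond, and C8-O5 drops to a single bond. The acetoxymethyl reactant, `CC(=O)OC[C:8](=[O:5])[C:4]1=[C:1]([CH3:3])CCCC1`, carries the same labels and undergoes the same redrawing.

Only the group on C8 differs: a cyclopropyl ring in one reaction, an acetoxymethyl group in the other. C8 is the carbonyl carbon, and it keeps its three neighbours from start to end. The varied group stands on an atom that is bonded to O5, the atom that receives H3, and it has no bond of its own that forms or breaks. What does this exchange do to the barrier? At the transition state, how far has each of the two bonds to H3 come in each member? And where does the step end?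

The setting, unless another is named: electronic energy, ωB97M-V/def2-TZVP//B3LYP-D3(BJ)/def2-SVP, the gas phase, with a barrier measured from the reactant at its lowest located minimum. For this pair, from the acetoxymethyl member to the cyclopropyl member the barrier in electronic energy above the reactant at its lowest located minimum at ωB97M-V/def2-TZVP//B3LYP-D3(BJ)/def2-SVP in the gas phase goes up by 1.6 kcal/mol, from 31.7 kcal/mol to 33.3 kcal/mol.

By bond order is meant the Wiberg bond order in the IAO basis, at B3LYP-D3(BJ)/def2-SVP. The varied group sits on C8, the neighbour of O5. The bond to ask about next is H3-O5. Across the two transition states, the two members are about the same in the H3-O5 distance, the share of its change in bond order that H3-O5 has made and the share of its change in bond order that H3-C3 has made, all at the transition state. The length of H3-C3 remains to be read: the optimised structures show an H3-C3 distance of 1.39 Å at the transition state of the cyclopropyl member and an H3-C3 distance of 1.42 Å at the transition state of the acetoxymethyl member. Each member's own pair of bonds can be read as well. At the transition state of the cyclopropyl member, H3-C3 and H3-O5 are about equally far along, and H3-C3 and H3-O5 are about equally far along at the transition state of the acetoxymethyl member. As for the place of the saddle point on the path, the transition state is central in both members.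

Where the step ends is the remaining question, and in the calculation the reaction energy in electronic energy between the reactant and the product, each at its lowest located minimum at ωB97M-V/def2-TZVP//B3LYP-D3(BJ)/def2-SVP in the gas phase for the cyclopropyl member, 12.7 kcal/mol, is higher than that for the acetoxymethyl member, 11.5 kcal/mol. A final look goes back to the two barriers: the barrier in electronic energy above the reactant at its lowest located minimum at B3LYP-D3(BJ)/def2-SVP in the gas phase for the acetoxymethyl member, 28.7 kcal/mol, and that for the cyclopropyl member, 29.5 kcal/mol, are about the same.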